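`O=c1o[cH:3][c:9](-c2ccccc2)[cH:7][cH:6]1.Br[C:1]#[CH:5]>>O=C1O[C@@H:3]2[C:9](c3ccccc3)=[CH:7][C@H:6]1[C:1](Br)=[CH:5]2`

`O=c1o[cH:3][c:9](C(F)(F)F)[cH:7][cH:6]1.Br[C:1]#[CH:5]>>O=C1O[C@@H:3]2[C:9](C(F)(F)F)=[CH:7][C@H:6]1[C:1](Br)=[CH:5]2`

The two reactions drawn here belong to one class: read from left to right, each is a Diels-Alder reaction of a 2-pyrone with an alkyne.

Same alkyne in both reactions: bromine on C1, hydrogen on C5. Same pyrone core too, a six-membered lactone ring with one ring oxygen. In that ring the carbonyl carbon is bonded to C6 and the ring oxygen to C3, and the chain between them runs C3, C9, C7, C6, drawn with double bonds at C3-C9 and C6-C7. That chain is the diene.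

Two bonds form, the same two in each member: C6-C1 and C3-C5. No bond breaks as drawn. C3-C9 and C6-C7 each drop to a single bond, C7-C9 rises to a double bond, and C1-C5 goes from triple to double.

The one change sits on C9. The phenyl member has a phenyl group there, the trifluoromethyl member a trifluoromethyl group. C9 takes on no new bond itself. It is the neighbour of C3, which does, and that puts the group next to a reacting end of the diene.

Each product is a bridged bicyclic lactone with C3 and C6 as bridgeheads. Three bridges link them: the ring oxygen with the carbonyl carbon, then C9 and C7, then C5 and C1. The phenyl or trifluoromethyl group stays on C9, the bromine on C1.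

Either member's barrier starts from the separated molecules; no lower barrier is named where the two lie within 1.0 kcal/mol; the numbers compared are electronic energies in the gas phase; each structure is the one optimised at B3LYP-D3(BJ)/def2-SVP, whatever the level of its energy. At B3LYP-D3(BJ)/def2-SVP the calculation gives 17.9 kcal/mol for the phenyl member and 18.6 kcal/mol for the trifluoromethyl member; at 0.7 kcal/mol apart the two are too close to call. For the phenyl member the barrier at B3LYP-D3(BJ)/def2-TZVP is 20.4 kcal/mol, for the trifluoromethyl member it is 21.8 kcal/mol; between the two lies a gap of 1.4 kcal/mol, the phenyl member being the lower. With the change of level the phenyl member's barrier moves by +2.5 kcal/mol and the trifluoromethyl member's by +3.2 kcal/mol; the gap, the trifluoromethyl member's barrier less the phenyl member's, goes from +0.7 kcal/mol to +1.4 kcal/mol: a move of 0.7 kcal/mol. Over 533 counted pairs, made of 315 reactions of this class, by size, the median move is 3.7 kcal/mol for a barrier and 0.5 kcal/mol for a gap, and eight gaps of ten move by 1.0 kcal/mol or less; the order that is called at B3LYP-D3(BJ)/def2-SVP, in 344 pairs, stands at B3LYP-D3(BJ)/def2-TZVP in 296, is turned round in none and is too close to call in 48; this pair is one of those counted. If a further pair of this class is in question, the gap at B3LYP-D3(BJ)/def2-TZVP is usually found within 1.0 kcal/mol of the gap at B3LYP-D3(BJ)/def2-SVP; against a gap's 0.5 kcal/mol, a barrier's own median move is 3.7 kcal/mol: twice as much or more; how true either level is lies outside these numbers. The gap of this pair moves by 0.7 kcal/mol, which lies within the 1.0 kcal/mol that covers eight cases of ten; too close to call at B3LYP-D3(BJ)/def2-SVP, the pair's order is called at B3LYP-D3(BJ)/def2-TZVP: the phenyl member has the lower barrier.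

How often such an estimate holds was counted on some computed cases of the class; for further cases it may hold less often.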